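Question: for the step `C/N=C1\[O:3][C@H:9]2C[C@@H:5]12>>C/N=C1\[O+:3]=[C-:9]C[CH2:5]1`, how high is the barrier, how long are the two bonds to the moving hydrogen at the saddle point, and where along the path does that saddle point lie?

The forecaster could see the two drawn structures, the list of bonds that change, and the level and medium asked for. It could see no energy, no length and no bond order from the calculation. What the drawings show is this. In the reactant `C/N=C1\[O:3][C@H:9]2C[C@@H:5]12` a three-membered carbon ring shares one edge with a ring that holds the oxygen O3. That shared edge joins C9 and C5, and C9 carries H9 and is bonded to O3. In the product `C/N=C1/[CH2:5]C[C-:9]=[O+:3]1` the small ring is gone. C9-H9 breaks, C9-C5 breaks, and C5-H9 forms, so H9 moves from C9 to its neighbour C5. C9 is left with two neighbours, and it is drawn with a negative formal charge next to a positively charged O3.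

The forecaster reasoned that the step runs a carbene insertion backwards. It reasoned that two bonds are given up for a single new one, so that the product should lie high above the reactant. It argued that the insertion direction should cost almost nothing, so that the forward barrier should sit close to the reaction energy. The forecaster concluded that the saddle point should be late, because it would lie near the high-energy end. For the hydrogen, the forecaster pictured a rather symmetric transfer that would be biased toward the weaker new bond. It expected C5-H9 to be the longer of the two bonds to H9 at the saddle point.

Now the computed answer, geometry first. The migrating hydrogen is found with C5-H9 measuring 1.32 Å at the transition state, against C5-H9 measuring 1.10 Å at the product end of the path. On this forming bond, the blind forecast of 1.38 Å for C5-H9 at the transition state came out 0.06 Å too long, which counts as a hit. The bond that H9 leaves starts with C9-H9 measuring 1.09 Å at the reactant end of the path and is found with C9-H9 measuring 1.41 Å at the transition state. The forecast of 1.28 Å for C9-H9 came out 0.13 Å too short, which counts as a hit. But the guess that C5-H9 would be the longer of the two bonds to H9 at the saddle point does not hold: it is the shorter. The shared ring edge goes from C9-C5 measuring 1.51 Å at the reactant end of the path to C9-C5 measuring 1.86 Å at the transition state.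

Next, how far the bonds have come. A note on terms: bond orders are Wiberg bond orders in the IAO basis and charges are IAO charges, at B3LYP-D3(BJ)/def2-SVP. In these terms C5-H9 has made 51% of its change in bond order at the transition state, and C9-H9 has made 54% of its change in bond order. For the ring edge, C9-C5 has made 50% of its change in bond order. The optimised saddle point also has a synchronicity of 0.97 at the transition state, and along the path the bonds change in one stage. As to its place on the path, the blind forecast that the transition state would be late does not hold: the transition state is central.

Finally the energies. By convention, what follows is electronic energy at M06-2X/def2-TZVP on geometries from B3LYP-D3(BJ)/def2-SVP in the gas phase wherever nothing else is named, with each barrier counted from the minimum at the reactant end of the path. Between the two ends the calculation finds a reaction energy of 14.1 kcal/mol in electronic energy between the minima at the two ends of the path at M06-2X/def2-TZVP//B3LYP-D3(BJ)/def2-SVP in the gas phase. The climb to the saddle point comes out as a barrier of 57.6 kcal/mol in electronic energy above the minimum at the reactant end of the path at M06-2X/def2-TZVP//B3LYP-D3(BJ)/def2-SVP in the gas phase. For that height, the blind forecast of 52.0 kcal/mol for the barrier in electronic energy above the minimum at the reactant end of the path at M06-2X/def2-TZVP//B3LYP-D3(BJ)/def2-SVP in the gas phase came out 5.6 kcal/mol too low. At this level the barrier lies further above the reaction energy than the forecaster expected, so the insertion direction costs more than was guessed.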